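A: Read the groups off the drawing: `C([CH:5]=[CH2:4])Oc1c2c(c3c(C(c4cnncc4C3=O)=O)n2cc[c:9]1)C(OCC)=O>>C1(c2c(C(=O)c3c1n1c(c4[c:9](cc1)[C@H:5]([CH2:4])CO4)c3C(=O)OCC)cnnc2)=O`. C9 carries the radical and no hydrogen. One neighbour of C9 is a ring carbon with one hydrogen; the other bears the oxygen of the allyl group. Along that chain come a methylene, then C5, then the terminal carbon C4.

B: And the ethyl ester?

A: It stands on the ring, two bonds from the oxygen-bearing carbon. In kind, the step is an attack of an aryl radical on an allyl group that closes a five-membered ring.

B: Which bonds change?

A: C5-C9 forms, and nothing breaks. C4-C5 drops to a single bond, and C4 becomes a methylene end carrying the radical. The new ring runs through C9, the oxygen-bearing carbon, the oxygen, the methylene and C5.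

B: And C4 stays outside that ring. Two questions, then: how long is the new bond at the transition state, and how far has the double bond stretched there?

A: The computation yields C5-C9 at 2.31 Å in the transition state, beside a C4-C5 distance of 1.34 Å at the transition state.

B: And on either side of that geometry?

A: The double bond of the allyl group shows C4-C5 of length 1.32 Å at the reactant end of the path. The optimised structures also give C5-C9 at 1.52 Å at the product end of the path, beside C4-C5 at 1.48 Å at the product end of the path.

B: How large is the barrier?

A: OrbMol v2 (a neural network potential) gave both energies and geometries. The scale is gas-phase free energy (298 K and 1 atm, Grimme's treatment of low modes), from the path's first minimum. The ring closure has a 2.8 kcal/mol barrier. The path was followed from one initial conformer.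

B: And on the product side?

A: The step carries a -32.2 kcal/mol reaction energy, between the two end minima. The potential was trained to match ωB97M-V in def2-TZVPD.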